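In `O=[CH:1][CH2:9][NH2:8]` the methylene carbon C9 stands between two groups: an amino group, whose nitrogen N8 bears H8, and a formyl group, whose carbon is C1. In `[H]/[N:6]=[CH:2]\NC` the carbon C2 bears a methylamino group and a hydrogen, and it is doubly bonded to N6, which carries a hydrogen of its own. The reaction as drawn is `[H]/[N:6]=[CH:2]\NC.O=[CH:1][CH2:9][NH2:8]>>[NH:8]=[CH2:9].CN[CH:2]([NH2:6])[CH:1]=O`. Comparing the two sides, the formyl group has moved from C9 to C2, and H8 has moved from N8 to N6. Thus C1-C2 forms and H8-N6 forms, while C9-C1 breaks and N8-H8 breaks. C9-N8 rises to a double bond, and C2-N6 drops to a single bond. The reacting atoms form a ring of six atoms at the transition state: C1, C2, N6, H8, N8 and C9.

From these structures the forecaster pictured a cyclic flow of electrons. It reasoned that the lone pair on N8 would push toward C9 and expel the formyl group onto C2. The forecaster expected the cost to lie in the cleavage of the strong C9-C1 bond. It thought that C2 would be reluctant to accept a carbon nucleophile. The amino group should ease the loss of the formyl fragment, and the methylamino group should make C2 a poorer acceptor, so the two effects should partly cancel. The forecaster judged that these costs would fix the height of the barrier for a neutral step. A proton transfer between two nitrogen atoms should be easy, and N6 should be quite basic. The forecaster concluded that H8 would begin to leave N8 before H8-N6 reached its final length. It argued that the heavy-atom reorganisation would be the expensive part. That part should place the transition state late, with C9-C1 largely broken and C1-C2 substantially formed. The forecaster inferred that the proton motion would lead and that the carbon transfer would lag. The path through its single transition state should then run in two stages.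

The path can now be followed from the reactant end, with the energy of each point set beside the four bonds that carry the transfer. Unless something else is named, an energy here is an electronic energy at B3LYP-D3(BJ)/def2-SVP in the gas phase, and a barrier is counted from the complex of the two partners. By bond order is meant the Wiberg bond order in the IAO basis, by charge the IAO charge. One place to look is the ring on the way up, where the two contacts at C1 and the two contacts at H8 can be read side by side. In the calculation, 49% into the stretch of the path in which the bonds change, the electronic energy at B3LYP-D3(BJ)/def2-SVP in the gas phase stands at 65.0 kcal/mol above the complex of the two partners; C1-C2 is 1.85 Å long (bond order 0.46), H8-N6 is 1.60 Å long (0.16), C9-C1 is 1.95 Å long (0.55), N8-H8 is 1.06 Å long (0.75).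

The next question is how high the ring stands at its saddle point and where that saddle point lies. The transition state comes at 60% of the stretch of the path in which the bonds change. At this saddle point, 60% into the stretch of the path in which the bonds change, the electronic energy at B3LYP-D3(BJ)/def2-SVP in the gas phase stands at 68.2 kcal/mol above the complex of the two partners; C1-C2 is 1.77 Å long (bond order 0.62), H8-N6 is 1.44 Å long (0.30), C9-C1 is 2.03 Å long (0.39), N8-H8 is 1.15 Å long (0.60). The climb to the saddle point comes out as a barrier in electronic energy above the complex of the two partners at B3LYP-D3(BJ)/def2-SVP in the gas phase that comes to 68.2 kcal/mol. Beside it stands a barrier in electronic energy above the complex of the two partners at ωB97M-V/def2-TZVP//B3LYP-D3(BJ)/def2-SVP in the gas phase that comes to 77.1 kcal/mol. For the height of this barrier, the blind forecast of 39.0 kcal/mol for the barrier in electronic energy above the complex of the two partners at B3LYP-D3(BJ)/def2-SVP in the gas phase lies 29.2 kcal/mol under the calculated value. The blind forecast that the transition state would be late does not hold: judged by how far the bond changes have come, the transition state is central.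

Each of the four bonds can also be compared with its neighbours at the saddle point. C1-C2 is further along than N8-H8 at the transition state, and at the transition state, H8-N6 is less advanced than C9-C1. At the transition state, H8-N6 is less advanced than C1-C2, and at the transition state, C9-C1 is further along than N8-H8. Within the hydrogen transfer itself, at the transition state, N8-H8 and H8-N6 are about equally far along. Each bond also has a place on the path where its change stands at the midpoint. C1-C2 reaches half of its change at 50% of the stretch of the path in which the bonds change, and C9-C1 reaches half of its change at 54% of that stretch. H8-N6 reaches half of its change at 65% of that stretch, and N8-H8 reaches half of its change at 65% of that stretch. The forecast that the proton motion would lead does not hold: the carbon transfer runs ahead of it. Turning to the sequence of the two changes at the migrating hydrogen: the blind forecast that N8-H8 would change before H8-N6 along the path stays open: the calculation does not settle it. The forecast that the path would run in two stages does not hold: the path runs in one stage.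

Beyond the saddle point, the ring can be read once more on the side of the products. Here, 99% into the stretch of the path in which the bonds change, the electronic energy at B3LYP-D3(BJ)/def2-SVP in the gas phase stands at 39.0 kcal/mol above the complex of the two partners; C1-C2 is 1.58 Å long (bond order 0.93), H8-N6 is 1.03 Å long (0.82), C9-C1 is 2.29 Å long (0.09), N8-H8 is 1.72 Å long (0.11). The point at 99% of that stretch is not the path's end: its energy stands 26.8 kcal/mol above the minimum at the product end of the path. The calculation gives a 12.2 kcal/mol reaction energy in electronic energy between the minima at the two ends of the path at B3LYP-D3(BJ)/def2-SVP in the gas phase.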